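`C[C:9](=[O:1])[N:3](C)[Si:4](C)(C)C1OCCO1>>C/[C:9]([O:1][Si:4](C)(C)C1OCCO1)=[N:3]\C`

`C[C:9](=[O:1])[N:3](C)[Si:4](C)(C)c1ccoc1>>C/[C:9]([O:1][Si:4](C)(C)c1ccoc1)=[N:3]\C`

Read from left to right, both reactions drawn here are of one class: each is a 1,3-shift of a silyl group from nitrogen to oxygen.

The single change between the two structures is one group on silicon: the 1,3-dioxolan-2-yl member carries a 1,3-dioxolan-2-yl group on Si4 where the 3-furyl member carries a 3-furyl group. This group is bonded directly to Si4, an atom at which one bond forms and another breaks. The 1,3-dioxolan-2-yl group is a saturated five-membered ring with two oxygens, attached through the carbon between them; the 3-furyl group is a five-membered ring with one oxygen and two carbon-carbon double bonds, attached through a ring carbon that has no bond to that oxygen. The rest of the drawing is common to both reactants, each an acetamide: C9 carries a methyl group, a double bond to O1 and a single bond to N3; N3 carries a methyl group and the silyl group; Si4 carries two methyl groups beside the group that varies. In both reactions Si4-O1 forms and Si4-N3 breaks, while N3-C9 rises to a double bond and C9-O1 drops to a single bond. Each product is a silyl imidate and an isomer of its reactant, and the methyl groups on C9 and N3 stay where they are drawn.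

Both kinds of energy rest on the geometries computed at B3LYP-D3(BJ)/def2-SVP, and the harmonic frequencies are computed there too; at 1.0 kcal/mol or less a gap counts as too close to call; for either member a barrier is the height above the reactant at its lowest located minimum; the barriers are given at B3LYP-D3(BJ)/def2-SVP, in the gas phase, all of them; the free energies are for 298.15 K, each molecule taken as an ideal gas at 1 atm. The 1,3-dioxolan-2-yl member comes to a barrier of 16.8 kcal/mol in electronic energy, the 3-furyl member to one of 18.3 kcal/mol; between the two lies a gap of 1.5 kcal/mol, the 1,3-dioxolan-2-yl member being the lower. The 1,3-dioxolan-2-yl member's barrier stands at 16.2 kcal/mol and the 3-furyl member's at 16.5 kcal/mol in free energy; with 0.3 kcal/mol between the two, the barriers are too close to call. With the change of the kind of energy the 1,3-dioxolan-2-yl member's barrier moves by -0.6 kcal/mol and the 3-furyl member's by -1.8 kcal/mol; the 3-furyl member's barrier less the 1,3-dioxolan-2-yl member's makes a gap of +1.5 kcal/mol before the change and of +0.3 kcal/mol after, a move of 1.2 kcal/mol. With 236 pairs of 163 reactions of this class counted, a single barrier moves by a median of 0.6 kcal/mol, the gap of a pair by a median of 0.5 kcal/mol, signs left aside; eight of ten gaps stay within 1.2 kcal/mol; the order that is called in electronic energy, in 158 pairs, stands in free energy in 127, is turned round in 2 and is too close to call in 29; this pair is among those counted. With a further pair of the class in view, take the gap in electronic energy as the estimate of the gap in free energy, usually to within 1.2 kcal/mol; the barriers themselves move somewhat further: 0.6 kcal/mol in the median against 0.5 kcal/mol, less than twice as far; these numbers leave aside how near the harmonic treatment comes to the truth. Worked on this pair: a move of 1.2 kcal/mol, within the allowance of 1.2 kcal/mol; the 1,3-dioxolan-2-yl member has the lower barrier in electronic energy; in free energy the two are too close to call.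

How often such an estimate holds was counted on some computed cases of the class; for further cases it may hold less often.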